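`C=[CH:1][N+:9]([O-:6])=[CH2:4]`

Which bond is made and which is broken among C1, O6 and N9 in `C=[CH:1][N+:9]([O-:6])=[CH2:4]>>C=[CH:1][O:6][N:9]=[CH2:4]`? What changes in this step is this: a carbon-oxygen bond forms and a carbon-nitrogen bond breaks; the class of this step holds steps that start from one molecule, taken from a public data set and computed anew, that share one pattern of such changes with it. Membership goes by the changing bonds and by which of them share an atom, not by what else the molecule bears; the largest member has 10 non-hydrogen atoms.

Now look at the molecule you start from. What is it? It is a nitrone with a vinyl group on its nitrogen, a small molecule of five non-hydrogen atoms that carries two formal charges as drawn. N9 holds the formal positive charge and has three neighbours: C1, O6 and the methylene carbon C4, which is joined to it by a double bond. O6 is a terminal oxygen with the formal negative charge, and N9 is its one neighbour. C1 is the inner carbon of the vinyl group: it bears one hydrogen and a double bond to the terminal methylene carbon, which has no label. C4 bears two hydrogens. What happens at these atoms? C1-N9 breaks and C1-O6 forms in the same step. And what is new in the product? It has no formal charges, and the vinyl group stands on oxygen: C1 now bears O6 in place of N9, O6 links C1 to N9, and N9 has two neighbours, O6 and C4.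

Both barriers count from the minimum at the reactant end of the path, at B3LYP-D3(BJ)/def2-SVP in the gas phase, with geometries and harmonic frequencies of that level; in this class one molecule passes through the saddle point. A barrier with zero-point energy is the electronic barrier plus the change in the energy that vibrations retain at absolute zero. With zero-point energy the barrier of this step reads 50.8 kcal/mol, in electronic energy 53.1 kcal/mol: they differ by the correction, -2.3 kcal/mol. The class is counted over 137 steps: their median correction is -2.1 kcal/mol, and four in five of them fall between -2.7 kcal/mol and -0.9 kcal/mol; the step told here lies inside that range. A margin of 1.2 kcal/mol around the electronic barrier less 2.1 kcal/mol took in at least four in five of these steps: keep it for a further step. For this step the median correction gives 51.0 kcal/mol, the computed barrier 50.8 kcal/mol: a gap of 0.2 kcal/mol, inside the margin.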